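Read the drawing first: `CS[C:7](=[S:3])[O:2][C:6](C)(CC(F)(F)F)[CH3:8]>>CS[C:7]([SH:3])=[O:2].C[C:6](CC(F)(F)F)=[CH2:8]`. In this trifluoromethyl member, C6 carries O2, the methyl carbon C8 that holds H8, a second methyl group and a methylene bearing the trifluoromethyl group. C7 bears O2, the double-bonded S3 and a methylthio group. The ethoxycarbonyl member, `CCOC(=O)C[C:6](C)([CH3:8])[O:2][C:7](=[S:3])SC`, carries the ethoxycarbonyl group on that methylene in place of the trifluoromethyl group, and every other atom stays as drawn. Neither group stands on a reacting atom: each sits on the methylene next to C6. On both drawings H8-S3 forms, while H8-C8 and C6-O2 break. The reacting atoms S3, H8, C8, C6, O2 and C7 make a ring of six at the transition state.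

From these structures the forecaster reasoned that the carbon-oxygen bond would break ahead of the hydrogen transfer and that C6 would carry a partial positive charge at the saddle point. It expected a withdrawing group on the chain to raise the barrier, and it thought the trifluoromethyl group the stronger of the two. The forecaster concluded that the ethoxycarbonyl member would have the lower barrier. It guessed a figure for the gap too, and it reasoned that the effect would be an inductive one passed through one methylene onto a partly charged centre.

Here the level is ωB97M-V/def2-TZVP//B3LYP-D3(BJ)/def2-SVP in the gas phase, energies are told in electronic energy and a barrier is measured from the reactant at its lowest located minimum, save where something else is named. For the ordering of the two computed barriers, the blind forecast that the ethoxycarbonyl member would have the lower barrier holds: the barrier in electronic energy above the reactant at its lowest located minimum at ωB97M-V/def2-TZVP//B3LYP-D3(BJ)/def2-SVP in the gas phase for the ethoxycarbonyl member, 32.1 kcal/mol, is lower than that for the trifluoromethyl member, 36.0 kcal/mol. As for the size of the gap, the blind forecast of 1.5 kcal/mol for the gap by which the ethoxycarbonyl member would lie below the other, both barriers taken in electronic energy above the reactant at its lowest located minimum at ωB97M-V/def2-TZVP//B3LYP-D3(BJ)/def2-SVP in the gas phase, came out 2.4 kcal/mol too small. The barrier in electronic energy above the reactant at its lowest located minimum at ωB97M-V/def2-TZVP//B3LYP-D3(BJ)/def2-SVP in the gas phase of the ethoxycarbonyl member lies 3.9 kcal/mol below that of the trifluoromethyl member. For a second look, the barrier in electronic energy above the reactant at its lowest located minimum at B3LYP-D3(BJ)/def2-SVP in the gas phase for the ethoxycarbonyl member, 24.2 kcal/mol, is lower than that for the trifluoromethyl member, 30.3 kcal/mol.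

Now to the two transition states. The methylene carrying the changed group is joined to C6. The next bond to ask about is C6-O2, and with it the two bonds to H8. Bond orders are Wiberg bond orders in the IAO basis, at B3LYP-D3(BJ)/def2-SVP. The optimised structures show lengths of 1.84 Å for H8-S3 and 1.23 Å for H8-C8 and 2.22 Å for C6-O2 at the transition state of the trifluoromethyl member and lengths of 1.91 Å for H8-S3 and 1.20 Å for H8-C8 and 2.22 Å for C6-O2 at the transition state of the ethoxycarbonyl member. The two members are about the same in the H8-C8 distance, the C6-O2 distance, the share of its change in bond order that H8-C8 has made and the share of its change in bond order that C6-O2 has made, all at the transition state. Bond by bond, C6-O2 is further along than H8-S3 at the transition state of the trifluoromethyl member, and at the transition state of the trifluoromethyl member, H8-C8 is less advanced than C6-O2. In the other structure, C6-O2 is further along than H8-S3 at the transition state of the ethoxycarbonyl member, and C6-O2 is further along than H8-C8 at the transition state of the ethoxycarbonyl member. Along the path, the transition state is central in both members.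

That leaves the bond on the sulfur side, the one drawn as forming. H8-S3 at the transition state of the trifluoromethyl member, 1.84 Å, is shorter than that bond at the transition state of the ethoxycarbonyl member, 1.91 Å. In terms of bond order, H8-S3 has made 32% of its change in bond order at the transition state of the trifluoromethyl member, while H8-S3 has made 27% of its change in bond order at the transition state of the ethoxycarbonyl member. Where the step ends, the reaction energy in electronic energy between the separate, relaxed molecules of the two sides at ωB97M-V/def2-TZVP//B3LYP-D3(BJ)/def2-SVP in the gas phase for the trifluoromethyl member, 11.0 kcal/mol, and that for the ethoxycarbonyl member, 11.8 kcal/mol, are about the same.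

Does the H8-S3 distance at the transition state go along with the barrier here?

In this pair the lower barrier in electronic energy above the reactant at its lowest located minimum at ωB97M-V/def2-TZVP//B3LYP-D3(BJ)/def2-SVP in the gas phase goes with the longer H8-S3 distance at the transition state.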